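Bonds to deal with in `C[C:8](N)=[C:7](C)C.C[C:4](=O)[NH2:6]>>C[C:4](=O)[C:7](C)(C)[C:8](C)(N)[NH2:6]`: C4-C7 and N6-C8 have to form, C4-N6 has to break, and C8-C7 drops to a single bond. Sorted by what happens to the bonds, this step stands with steps that start from two molecules, from a public data set, recomputed at one level, in which likewise a carbon-carbon bond forms, a carbon-nitrogen bond forms, a carbon-nitrogen bond breaks and a carbon-carbon double bond becomes a single bond. Of a structure only the changing bonds, and which of them have an atom in common, decide on membership; 10 non-hydrogen atoms is the largest member's size. The alkene here has four substituents on its double bond, and none of them is hydrogen. C8 carries a methyl group and an amino group; C7 carries two methyl groups. The other molecule is acetamide. Its carbonyl carbon C4 is bonded to a methyl group, to the oxygen and to N6, and N6 is an amino nitrogen with two hydrogens. C4 and N6 are neighbours in acetamide and C7 and C8 are neighbours in the alkene, so each end of the amide's carbon-nitrogen bond finds its partner at one end of the double bond: C4 pairs with C7, N6 pairs with C8. At the saddle point the reacting atoms C4, C7, C8 and N6 form a ring of four atoms. The two molecules become one product. There C4 is a ketone carbon bearing its methyl group, the oxygen and C7. C7 is a quaternary carbon bearing two methyl groups, C4 and C8. C8 bears a methyl group, two amino groups, one of them built on N6, and C7. In this class two molecules meet at the saddle point; its barriers here are measured from the separated molecules, at B3LYP-D3(BJ)/def2-SVP, gas phase, on that level's own geometries and harmonic frequencies. Zero-point energy is what a molecule's vibrations keep at absolute zero; a barrier takes in its change from starting point to saddle point. A correction of +2.1 kcal/mol leads from this step's barrier of 41.0 kcal/mol in electronic energy to 43.1 kcal/mol with zero-point energy. The class is counted over 210 steps: their median correction is +1.1 kcal/mol, and four in five of them fall between +0.3 kcal/mol and +1.9 kcal/mol; the step told here lies over that range. A margin of 0.8 kcal/mol around the electronic barrier plus 1.1 kcal/mol took in at least four in five of these steps: keep it for a further step. On this step the rule predicts 42.1 kcal/mol, the calculation finds 43.1 kcal/mol, 1.0 kcal/mol away, outside the margin.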